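The question is how high the barrier of the step `CC[C:3]#[N+:1][CH2-:5].CO/[CH:7]=[CH:9]/C>>CC[C:3]1=[N:1][CH2:5][C@@H:9](C)[C@@H:7]1OC` lies and what its transition state looks like.

At first sight the forecaster judged that the dipole and the methoxy-bearing alkene were both electron-rich. The step drawn here, read from left to right, is a 1,3-dipolar cycloaddition of a nitrile ylide to an alkene. Partner A is `[CH2-:5][N+:1]#[C:3]CC`, which bears N1, C3 and C5, and partner B is `C/[CH:9]=[CH:7]/OC`, which bears C7 and C9. C3 carries the ethyl group, C5 is the methylene end of partner A, and N1 stands between them. C7 and C9 are the two carbons of the double bond of partner B; C7 carries the methoxy group and C9 the methyl group. C3-C7 and C5-C9 are the two bonds that form. Each of them joins an end of partner A to a carbon of that double bond, so a ring closes through N1. The product holds a five-membered ring with one nitrogen atom.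

The forecaster reasoned that this pairing was electronically mismatched, and it thought the reactivity of the dipole should still keep the barrier within reach. Two pi bonds would be traded for two sigma bonds and a ring, which should make the step strongly exothermic. The forecaster inferred an early transition state from this, with both forming bonds still long. To the forecaster the nitrile carbon C3 had carbene-like character, and it reasoned that C3 would approach C7 first. The methylene end C5 was expected to lag, so the C5-C9 contact should stay the longer of the two. The forecaster concluded with a figure for the barrier and a figure for each forming bond.

In the calculation, the path runs in one stage. What does the optimised structure look like at the two forming contacts? It has C3-C7 measuring 2.35 Å at the transition state. The forecast of 2.25 Å for C3-C7 proved 0.10 Å too short, which counts as a hit. At the methylene end the saddle point has C5-C9 measuring 2.49 Å. The forecast of 2.55 Å for C5-C9 proved 0.06 Å too long, which counts as a hit. Set side by side, C3-C7 at the transition state, 2.35 Å, is shorter than C5-C9, 2.49 Å. The product end of the path has C3-C7 measuring 1.53 Å at the product end of the path and C5-C9 measuring 1.55 Å.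

Distances alone leave open how much bonding is present. By bond order is meant the Wiberg bond order in the IAO basis, by charge the IAO charge, at B3LYP-D3(BJ)/def2-SVP. In these terms, the bond order of C3-C7 at the transition state, 0.25, and that of C5-C9, 0.25, are about the same. The frames of the two partners show a bond order of 1.58 for C7-C9 at the transition state and a bond order of 1.42 for C5-N1. How far have the forming bonds come? On average the two forming bonds stand at 26% of their change in bond order. The blind forecast that the transition state would be early holds: this is an early transition state.

What about the orbitals of the two partners? Partner A has the HOMO of partner A at -5.3 eV at B3LYP-D3(BJ)/def2-SVP and the LUMO of partner A at -0.1 eV at B3LYP-D3(BJ)/def2-SVP. Partner B has the HOMO of partner B at -6.0 eV at B3LYP-D3(BJ)/def2-SVP and the LUMO of partner B at 1.1 eV at B3LYP-D3(BJ)/def2-SVP. Between the two, the gap from the HOMO of partner A to the LUMO of partner B at B3LYP-D3(BJ)/def2-SVP, 6.4 eV, is larger than the gap from the HOMO of partner B to the LUMO of partner A at B3LYP-D3(BJ)/def2-SVP, 5.9 eV. Charge passes between the partners on the way to the saddle point: partner A has given up 0.07 e of charge at the transition state, and partner B has taken up 0.07 e of charge at the transition state. On the dipole, the path takes C3 from a charge of -0.06 e on C3 at the reactant end of the path to a charge of 0.04 e on C3 at the transition state. At the other end it takes C5 from a charge of -0.31 e on C5 at the reactant end of the path to a charge of -0.25 e on C5 at the transition state.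

Now to the energies: energies are given in electronic energy at ωB97X-D/def2-TZVP//B3LYP-D3(BJ)/def2-SVP in the gas phase and a barrier is counted from the separated molecules, unless something else is named. The step as a whole comes with a reaction energy of -71.6 kcal/mol between the separate, relaxed molecules of the two sides, in electronic energy at ωB97X-D/def2-TZVP//B3LYP-D3(BJ)/def2-SVP in the gas phase. Deforming the partners into their saddle-point shapes has a price, and the electronic distortion energy of partner A at B3LYP-D3(BJ)/def2-SVP in the gas phase, 13.7 kcal/mol, is larger than that of partner B, 6.4 kcal/mol. Against that price stands an electronic interaction energy of -11.8 kcal/mol between the two distorted partners at the transition state at B3LYP-D3(BJ)/def2-SVP in the gas phase. For the medium, going from the gas phase to the SMD (solvation model based on density) continuum model of toluene at B3LYP-D3(BJ)/def2-SVP, in electronic energy, raises the barrier, counted from the separated molecules, by 1.7 kcal/mol. Likewise, going from the gas phase to the SMD (solvation model based on density) continuum model of acetonitrile at B3LYP-D3(BJ)/def2-SVP, in electronic energy, raises the barrier, counted from the separated molecules, by 2.5 kcal/mol. That leaves the height of the barrier itself: with the saddle point and the minima on both sides kept as optimised at B3LYP-D3(BJ)/def2-SVP, the barrier in electronic energy above the separated molecules in the gas phase comes to 8.2 kcal/mol at B3LYP-D3(BJ)/def2-SVP, 7.4 kcal/mol at PBE0-D3(BJ)/def2-SVP, 8.8 kcal/mol at PBE0-D3(BJ)/def2-TZVP, 10.5 kcal/mol at ωB97X-D/def2-SVP and 12.4 kcal/mol at ωB97X-D/def2-TZVP. The blind forecast of 13.0 kcal/mol for the barrier in electronic energy above the separated molecules at ωB97X-D/def2-TZVP//B3LYP-D3(BJ)/def2-SVP in the gas phase proved 0.6 kcal/mol too high, which counts as a hit.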